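The forecaster saw only the drawn structures, the two bonds that change, and the level and medium for which a barrier was asked; it saw no energy and no geometry from any calculation. The reaction is `CC(C)(C)[S-:9].C=C[CH2:8][F:7]>>C=C[CH2:8][S:9]C(C)(C)C.[F-:7]`. As drawn, `CC(C)(C)[S-:9]` carries a formal negative charge on a sulfur atom that is bonded to a tert-butyl group, and `C=C[CH2:8][F:7]` has a fluorine atom on a methylene carbon next to a vinyl group. S9-C8 forms and C8-F7 breaks, and the fluorine atom leaves as `[F-:7]`. For the naming used below, partner A is `CC(C)(C)[S-:9]`, which bears S9, and partner B is `C=C[CH2:8][F:7]`, which bears F7 and C8.

The forecaster pictured an attack of sulfur on the methylene carbon from the side opposite fluorine. It reasoned that the breaking bond should be strong and that fluoride would therefore leave poorly, which should push the barrier up. Against this, the forecaster argued that the neighbouring vinyl group would steady the transition state. It thought that the polarizable sulfur anion should be well suited to attack at carbon. The forecaster judged that the size of sulfur would keep the tert-butyl group out of the way. It assumed that a polar continuum would steady the anions at both ends of the path, and it expected the spread-out charge of the transition state to win nothing extra from the medium. For the geometry, the forecaster reasoned that a poor leaving group should call for a marked stretch of the bond to fluorine. It expected the forming bond to sulfur to be extended over its final length by a like fraction. Weighing the strong bond against the soft nucleophile, the forecaster concluded that the transition state would be late.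

The geometry comes first. In the calculation, the path runs in one stage, and the saddle point has a single imaginary frequency of 456i cm-1. The three reacting atoms make an angle S9-C8-F7 of 164° at the transition state. The bond to sulfur ends as S9-C8 measuring 1.84 Å at the product end of the path, and the optimised saddle point has S9-C8 measuring 2.61 Å at the transition state. On this distance, the forecast of 2.45 Å for S9-C8 was 0.16 Å too short. The bond to fluorine begins as C8-F7 measuring 1.42 Å at the reactant end of the path, and the same saddle point shows C8-F7 measuring 1.90 Å at the transition state. The forecast of 1.85 Å for C8-F7 was 0.05 Å too short, which counts as a hit.

How far have the two bonds come at that point? Here by bond order is meant the Wiberg bond order in the IAO basis, by charge the IAO charge, at B3LYP-D3(BJ)/ma-def2-SVP (with p functions on hydrogen). The computed structure has S9-C8 with a bond order of 0.37 at the transition state and C8-F7 with a bond order of 0.36. Counted as progress, S9-C8 has made 37% of its change in bond order, and C8-F7 has made 56% of its change in bond order. Over both bonds, the two forming and breaking bonds have made 47% of their change in bond order on average. As to the place of the saddle point on the path, the blind forecast that the transition state would be late does not hold: the transition state is central.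

The charges belong to the same question. Sulfur starts as S9 with a charge of -0.92 e at the reactant end of the path and becomes S9 with a charge of -0.60 e at the transition state. Fluorine starts as F7 with a charge of -0.38 e at the reactant end of the path and becomes F7 with a charge of -0.71 e at the transition state. For the whole fragment, partner A has given up 0.36 e of charge at the transition state.

What remains is the energy, and a convention is needed: energies are given in electronic energy at ωB97M-V/def2-TZVP//B3LYP-D3(BJ)/ma-def2-SVP (with p functions on hydrogen) in a conductor-like polarizable continuum model of acetonitrile, unless something else is named, and a barrier is counted from the complex of the two partners; the geometries were optimised in that medium too. Between the two ends the calculation finds a reaction energy in electronic energy between the minima at the two ends of the path at ωB97M-V/def2-TZVP//B3LYP-D3(BJ)/ma-def2-SVP (with p functions on hydrogen) in a conductor-like polarizable continuum model of acetonitrile that comes to -9.4 kcal/mol. What the climb is made of can be asked of each partner separately: the 0.1 kcal/mol of electronic energy to distort partner A, the 25.5 kcal/mol of electronic energy to distort partner B and the electronic interaction energy of -10.9 kcal/mol between them add up to the barrier of 14.7 kcal/mol in electronic energy above the separated molecules at B3LYP-D3(BJ)/ma-def2-SVP (with p functions on hydrogen) in a conductor-like polarizable continuum model of acetonitrile. The height of the climb from the complex depends on the functional, and one other range-separated functional gives a barrier of 25.4 kcal/mol in electronic energy above the complex of the two partners at ωB97X-D/def2-TZVP//B3LYP-D3(BJ)/ma-def2-SVP (with p functions on hydrogen) in a conductor-like polarizable continuum model of acetonitrile. The reference value for this step is a barrier of 25.1 kcal/mol in electronic energy above the complex of the two partners at ωB97M-V/def2-TZVP//B3LYP-D3(BJ)/ma-def2-SVP (with p functions on hydrogen) in a conductor-like polarizable continuum model of acetonitrile. Set against that value, the blind forecast of 20.0 kcal/mol for the barrier in electronic energy above the complex of the two partners at ωB97M-V/def2-TZVP//B3LYP-D3(BJ)/ma-def2-SVP (with p functions on hydrogen) in a conductor-like polarizable continuum model of acetonitrile was 5.1 kcal/mol too low.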